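One step lies in front of me: `c1c(CN2CCN(S2(=O)=O)C[C@@H]2C[C@H](SC3=C(N4[C@@H]([C@H]3C)[C@H]([C@@H](C)O)C4=O)C(O)=O)C[N:2]2CCC[CH2:5][Br:9])cccc1>>C1CC[N+:2]2([CH2:5]1)[C@@H](C[C@H](SC1[C@@H]([C@H]3[C@H]([C@H](O)C)C(=O)N3C=1C(O)=O)C)C2)CN1S(N(CC1)Cc1ccccc1)(=O)=O.[Br-:9]`. The forecaster thought of charge at once. It reasoned that two neutral centres would become a separated cation and anion.

I check that against the drawing. In kind, the step is a displacement of bromide by an amine of the same chain, which closes a ring. N2-C5 forms and C5-Br9 breaks. N2 is a ring nitrogen with three carbon neighbours. One of them opens a chain of four carbons, and C5 at the far tip carries Br9. The new ring in the product has five atoms. The product side shows a positively charged nitrogen and a bromide anion. That much is settled, and I commit to it.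

Now the forecaster's estimate. The forecaster reasoned that charge separation would be costly in the gas phase. It thought several features would reduce that cost. Closing a five-membered ring should be favourable. Bromide should be a good leaving group, and the nitrogen should be fairly nucleophilic. The forecaster judged C5 to be an unhindered primary carbon. It assumed that the tether would bend the nitrogen-carbon-bromine angle away from linear at some cost. The hydroxyl group, the carboxylic acid or the sulfamide region might help the departing bromide if the chain could reach them. The polarizability of the molecule should soften the separation as well. It concluded with one figure for the barrier.

The forecaster turned next to the geometry. It reasoned that the ionic product side would be poorly stabilised in the gas phase. The transition state should therefore be late. C5-Br9 should be stretched well beyond its normal length. N2-C5 should be fairly short, though clearly longer than the final bond.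

Now I need numbers. The origin of the energies and geometries is OrbMol v2, which is a neural network potential. The zero is the minimum on the reactant side, in gas-phase electronic energy.

The height of the climb comes first. This step has a barrier that comes to 19.3 kcal/mol. The blind guess of 23.0 kcal/mol for the barrier was 3.7 kcal/mol too high. For the overall step I note a reaction energy that comes to -8.6 kcal/mol from the first minimum to the last, where the products lie together as an ion pair. The path began from a single initial conformer.

Now the bonds. GFN2-xTB provided the bond orders, of Wiberg's kind. I take the breaking bond. The computation gives C5-Br9 of length 1.96 Å at the reactant end. Next comes C5-Br9 at 2.47 Å in the transition structure. The guess of 2.55 Å for C5-Br9 came out 0.08 Å too long. Its electronic share at the transition state is a C5-Br9 bond order of 0.57.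

The forming bond remains. The saddle point also shows an N2-C5 bond order of 0.31. I look at the product side of this bond and find N2-C5 of length 1.51 Å at the product end of the path. Opposite that stands N2-C5 at 2.05 Å at the saddle point. The forecast of 2.08 Å for N2-C5 came out 0.03 Å too long. The potential was fitted to ωB97M-V with def2-TZVPD.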